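One group separates the two alkynes. In `C#CC(C)(C)C(=O)CC` the quaternary carbon bound to the triple bond carries a propanoyl group, in `C#CC(C)(C)C(F)(F)F` that position carries a trifluoromethyl group, and nothing else differs. Each alkyne meets one partner, `CSO`, and the propanoyl case is drawn in full as `CCC(=O)C(C)(C)[C:7]#[CH:8].C[S:9][OH:6]>>CCC(=O)C(C)(C)/[CH:7]=[CH:8]/[S@:9](C)=[O:6]`. Across the triple bond, C7 takes up H6 and C8 takes up S9: C7-H6 forms, C8-S9 forms and O6-H6 breaks, all in the same step. The varied group is bound to neither C7 nor C8. It stands on the carbon next to C7, and that carbon itself gains or loses no bond among those drawn as changing.

What does this exchange do to the barrier, and what happens at the reacting bonds? The setting, unless another is named: electronic energy, ωB97M-V/def2-TZVP//B3LYP-D3(BJ)/def2-SVP, the gas phase, with a barrier measured from the separated molecules. In the calculation, going from the propanoyl member to the trifluoromethyl member lowers the barrier in electronic energy above the separated molecules at ωB97M-V/def2-TZVP//B3LYP-D3(BJ)/def2-SVP in the gas phase by 2.6 kcal/mol, from 15.4 kcal/mol to 12.8 kcal/mol.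

Now the transition states of the two members. Bond orders are Wiberg bond orders in the IAO basis and charges are IAO charges, at B3LYP-D3(BJ)/def2-SVP. Which has come further at the transferring hydrogen, C7-H6 or O6-H6? At the transition state of the propanoyl member, O6-H6 and C7-H6 are about equally far along, and O6-H6 and C7-H6 are about equally far along at the transition state of the trifluoromethyl member. C8-S9 stands on the alkyne carbon that has no bond to the carbon bearing the varied group. What do the overall progress of the three bonds and the charges on the reacting atoms show for the pair? Set side by side, the two members are about the same in the mean share of their change in bond order that the three forming and breaking bonds have made, the charge on C7, the charge on C8, the charge on S9, the charge on O6 and the charge on H6, all at the transition state.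

How evenly do the three bonds change? The synchronicity at the transition state of the trifluoromethyl member, 0.88, is smaller than that at the transition state of the propanoyl member, 0.94.

Where does the step end? The propanoyl member arrives at `CCC(=O)C(C)(C)/[CH:7]=[CH:8]/[S@:9](C)=[O:6]` and the trifluoromethyl member at `C[S@:9](=[O:6])/[CH:8]=[CH:7]/C(C)(C)C(F)(F)F`, each with a double bond between C7 and C8 and with S9 bound to C8 and O6. For these two ends of the step, the reaction energy in electronic energy between the separate, relaxed molecules of the two sides at ωB97M-V/def2-TZVP//B3LYP-D3(BJ)/def2-SVP in the gas phase for the trifluoromethyl member, -32.0 kcal/mol, is lower than that for the propanoyl member, -30.4 kcal/mol.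

Finally, for the barriers once more, the barrier in electronic energy above the separated molecules at B3LYP-D3(BJ)/def2-SVP in the gas phase for the trifluoromethyl member, 7.3 kcal/mol, is lower than that for the propanoyl member, 8.6 kcal/mol.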